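`CC(C)/[CH:3]=[S+:2]/[O-:6].c1csc([CH:1]=[CH2:9])c1>>CC(C)[C@H:3]1[S:2][O:6][C@@H:1](c2cccs2)[CH2:9]1`

`CC(C)/[CH:3]=[S+:2]/[O-:6].C1CC1[CH:1]=[CH2:9]>>CC(C)[C@@H:3]1[S:2][O:6][C@H:1](C2CC2)[CH2:9]1`

Each of the two reactions drawn here, read from left to right, is a 1,3-dipolar cycloaddition of a sulfine (a thiocarbonyl oxide) to an alkene.

The single change between the two structures is the group on C1: the 2-thienyl member carries a thiophene ring joined through the carbon next to its sulfur, and the cyclopropyl member carries a three-membered carbocycle. The dipole is the same molecule in both reactions, a sulfine in which C3 bears an isopropyl group and one hydrogen, S2 is the middle atom with a formal positive charge, and O6 is the terminal atom with a formal negative charge. Its partner in each case is a monosubstituted alkene, with C9 as the unsubstituted methylene end and C1 as the carbon that bears the varied group. Two bonds form in both reactions: C3-C9 and O6-C1. No bond breaks outright; C3-S2 drops to a single bond, and C9-C1 drops to a single bond. The varied group stands directly on C1, an atom that acquires a new bond. Each product is a saturated five-membered ring of S2, O6, C1, C9 and C3, with sulfur and oxygen bonded to each other. In that ring, C1 carries the varied group and C3 the isopropyl group, and both centres are drawn with a defined configuration.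

A barrier means, for both members, the height above the separated molecules; the numbers compared are electronic energies in the gas phase; no lower barrier is named where the two lie within 1.0 kcal/mol; each structure is the one optimised at B3LYP-D3(BJ)/def2-SVP, whatever the level of its energy. Each member's transition state is the endo one; the exo paths are not compared here.

The barriers at B3LYP-D3(BJ)/def2-SVP are 3.6 kcal/mol for the 2-thienyl member and 8.1 kcal/mol for the cyclopropyl member: the 2-thienyl member has the lower one, by 4.5 kcal/mol.

At B3LYP-D3(BJ)/def2-TZVP the calculation gives 11.4 kcal/mol for the 2-thienyl member and 17.3 kcal/mol for the cyclopropyl member, a gap of 5.9 kcal/mol with the 2-thienyl member as the lower.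

With the change of level the 2-thienyl member's barrier moves by +7.8 kcal/mol and the cyclopropyl member's by +9.2 kcal/mol; the gap, the cyclopropyl member's barrier less the 2-thienyl member's, goes from +4.5 kcal/mol to +5.9 kcal/mol: a move of 1.4 kcal/mol.

Over 436 counted pairs, made of 356 reactions of this class, 9.1 kcal/mol is the median size of a barrier's move and 0.9 kcal/mol that of a gap's; eight of ten gaps move by 1.5 kcal/mol or less; 297 of the pairs have a gap that is called at B3LYP-D3(BJ)/def2-SVP: at B3LYP-D3(BJ)/def2-TZVP the order is kept in 243 of these, turned round in none and too close to call in 54; this pair is among those counted.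

Turning to a further pair of the class, the gap at B3LYP-D3(BJ)/def2-TZVP is usually found within 1.5 kcal/mol of the gap at B3LYP-D3(BJ)/def2-SVP; a barrier by itself moves by 9.1 kcal/mol in the median, at least twice as far as a gap (0.9 kcal/mol); the 1.5 kcal/mol comes from the spread of the gaps' moves and holds nothing of the error of either level.

For this pair the gap's move is 1.4 kcal/mol: within the 1.5 kcal/mol of eight in ten; and the order stands: the lower barrier is the 2-thienyl member's at B3LYP-D3(BJ)/def2-SVP and at B3LYP-D3(BJ)/def2-TZVP.

How often such an estimate holds was counted on some computed cases of the class; for further cases it may hold less often.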